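Notes to self: one saddle point, several barriers. Start with the drawing: `CC(C)C[C:4]#[C:1][CH2:3][O:7][C:9](C)=[CH2:6]>>CC(C)C[C:4]([CH2:6][C:9](C)=[O:7])=[C:1]=[CH2:3]`. On the left, C4 carries the isobutyl group and is triply bonded to C1. C3 is a methylene between C1 and O7. C9 sits on O7, carries a methyl group and is double-bonded to C6, a methylene end. Reading across the arrow, C6-C4 forms and O7-C3 breaks. C9-O7 rises to a double bond, C3-C1 rises to a double bond, and C6-C9 drops to a single bond. C1-C4 is drawn triple on the left and double on the right. The reacting atoms C6, C9, O7, C3, C1 and C4 form a ring of six atoms at the transition state. As drawn, from left to right, this step is a propargyl Claisen-type [3,3]-sigmatropic rearrangement to an allene.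

How high is the barrier of this step, and which quantity is meant by that? What happens to the number when the kind of energy, the method or the surrounding medium is changed? For the baseline, unless something else is named, an energy here is an electronic energy at ωB97M-V/def2-TZVP on geometries from B3LYP-D3(BJ)/def2-SVP in the gas phase and a barrier is counted from the minimum at the reactant end of the path. The calculation finds a barrier that comes to 29.4 kcal/mol in electronic energy above the minimum at the reactant end of the path at ωB97M-V/def2-TZVP//B3LYP-D3(BJ)/def2-SVP in the gas phase.

Now the kinds of energy, one at a time. Zero-point energy is the vibrational energy that a molecule keeps even in its lowest vibrational state. Including it gives a barrier that comes to 27.5 kcal/mol in electronic energy with zero-point energy above the minimum at the reactant end of the path at ωB97M-V/def2-TZVP//B3LYP-D3(BJ)/def2-SVP in the gas phase. Enthalpy comes next, with a barrier that comes to 27.3 kcal/mol in enthalpy above the minimum at the reactant end of the path at ωB97M-V/def2-TZVP//B3LYP-D3(BJ)/def2-SVP in the gas phase. Free energy brings a barrier that comes to 28.6 kcal/mol in free energy (harmonic, 1 atm) above the minimum at the reactant end of the path at ωB97M-V/def2-TZVP//B3LYP-D3(BJ)/def2-SVP in the gas phase. A separate treatment of the low modes brings a barrier that comes to 28.0 kcal/mol in free energy (low modes after Grimme, 1 atm) above the minimum at the reactant end of the path at ωB97M-V/def2-TZVP//B3LYP-D3(BJ)/def2-SVP in the gas phase. Then the standard state, harmonic treatment: the calculation has a barrier that comes to 28.6 kcal/mol in free energy (harmonic, 1 M) above the minimum at the reactant end of the path at ωB97M-V/def2-TZVP//B3LYP-D3(BJ)/def2-SVP in the gas phase.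

Next, keep the geometries and swap the method. Side by side, on the geometries optimised at B3LYP-D3(BJ)/def2-SVP, the saddle point's and those of the minima on both sides, the barrier in electronic energy above the minimum at the reactant end of the path in the gas phase comes to 25.0 kcal/mol at B3LYP-D3(BJ)/def2-SVP, 23.1 kcal/mol at B3LYP-D3(BJ)/6-31G(d), 29.8 kcal/mol at M06-2X/6-311+G(d,p), 28.8 kcal/mol at ωB97X-D/6-311+G(d,p) and 29.4 kcal/mol at ωB97M-V/def2-TZVP. Taking two of the shifts in turn, going from B3LYP-D3(BJ)/def2-SVP to M06-2X/6-311+G(d,p)//B3LYP-D3(BJ)/def2-SVP, in electronic energy in the gas phase, raises the barrier, counted from the minimum at the reactant end of the path, by 4.8 kcal/mol. For the other method with that basis set, going from B3LYP-D3(BJ)/def2-SVP to ωB97X-D/6-311+G(d,p)//B3LYP-D3(BJ)/def2-SVP, in electronic energy in the gas phase, raises the barrier, counted from the minimum at the reactant end of the path, by 3.8 kcal/mol.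

The medium is the last thing to vary, one solvent after the other. For the first solvent, at B3LYP-D3(BJ)/def2-SVP, in electronic energy, the SMD (solvation model based on density) continuum model of toluene in place of the gas phase moves the barrier, counted from the minimum at the reactant end of the path, by 0.0 kcal/mol: the two values count as about the same. For the other solvent, at B3LYP-D3(BJ)/def2-SVP, in electronic energy, the SMD (solvation model based on density) continuum model of acetonitrile in place of the gas phase moves the barrier, counted from the minimum at the reactant end of the path, by 0.2 kcal/mol: the two values count as about the same.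

Where does the step lead? It ends at the allene `C=C=C(CC(C)=O)CC(C)C`. The step shows a reaction energy of -23.2 kcal/mol in electronic energy between the minima at the two ends of the path at ωB97M-V/def2-TZVP//B3LYP-D3(BJ)/def2-SVP in the gas phase.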